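`N#Cc1cccc(C[N+:3]([B-:4](F)(F)[CH2:2][CH:6]=[CH2:1])=[CH2:9])c1>>N#Cc1cccc(C[N:3]([B:4](F)F)[CH2:9][CH2:1][CH:6]=[CH2:2])c1`

`Fc1cccc(C[N+:3]([B-:4](F)(F)[CH2:2][CH:6]=[CH2:1])=[CH2:9])c1>>Fc1cccc(C[N:3]([B:4](F)F)[CH2:9][CH2:1][CH:6]=[CH2:2])c1`

The two reactions shown share their class: either one, taken from left to right as drawn, is a transfer of the allyl group from boron to the imine carbon within the adduct of an allylborane with an imine, over a ring of six, giving an aminoborane.

The labelled atoms are the same in both reactions: the 3-cyanophenyl member and the 3-fluorophenyl member each carry C1, C2, N3, B4, C6 and C9, and the same bonds change in each. On the left-hand side stands the adduct, one molecule with two formal charges. N3 is positive and double-bonded to the methylene carbon C9. B4, bonded to N3, is negative and carries two fluorines and an allyl chain, which runs from C2 through C6 to the end carbon C1, with its double bond between C6 and C1. On the right-hand side stands the aminoborane, one molecule free of formal charges. C1-C9 forms as a new bond, and C2-B4 breaks. C1-C6 drops to a single bond, N3-C9 drops to a single bond, and C6-C2 rises to a double bond. The allyl chain thus ends up on C9, with C2 as its methylene end.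

The one group that differs is the substituent on the aromatic ring: a cyano group in the 3-cyanophenyl member, a fluorine atom in the 3-fluorophenyl member. On either side it stands on no atom whose bonds change, and next to none. N3 bears a methylene carbon, that carbon bears the ring, and the group stands at the ring's meta position, so three carbon atoms lie between N3 and the ring carbon holding it.

Reactants and products keep the structures optimised at B3LYP-D3(BJ)/def2-SVP, at whichever level their energy is computed; only the level changes; the reaction energies stay electronic and in the gas phase; reaction energies are ranked with their signs, the more negative being the lower, and not ranked at 1.0 kcal/mol or less apart; right-hand side less left-hand side, taken between the reactant and the product, each at its lowest located minimum: that is either member's reaction energy.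

At B3LYP-D3(BJ)/def2-SVP the 3-cyanophenyl member shows a reaction energy of -24.7 kcal/mol, the 3-fluorophenyl member one of -24.6 kcal/mol: a difference of 0.1 kcal/mol, too close to call.

At ωB97M-V/def2-TZVP, -26.4 kcal/mol is computed as the reaction energy of the 3-cyanophenyl member, -24.9 kcal/mol as that of the 3-fluorophenyl member: a difference of 1.5 kcal/mol, and the 3-cyanophenyl member lies lower.

On paper, the 3-fluorophenyl member's reaction forwards and the 3-cyanophenyl member's backwards add up to an exchange, whose energy is the 3-fluorophenyl member's reaction energy less the 3-cyanophenyl member's.

Putting ωB97M-V/def2-TZVP in place of B3LYP-D3(BJ)/def2-SVP shifts the 3-cyanophenyl member's reaction energy by -1.7 kcal/mol and the 3-fluorophenyl member's by -0.3 kcal/mol; the difference reads +0.1 kcal/mol at B3LYP-D3(BJ)/def2-SVP and +1.5 kcal/mol at ωB97M-V/def2-TZVP and so changes by 1.4 kcal/mol.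

The count for this class covers 182 pairs built from 134 reactions: signs aside, the median is 0.6 kcal/mol for a reaction energy's shift and 0.6 kcal/mol for a difference's change, and 1.0 kcal/mol bounds the change in eight pairs out of ten; for the 102 pairs that can be ranked at B3LYP-D3(BJ)/def2-SVP, the ranking at ωB97M-V/def2-TZVP is the same in 89, reversed in none and too close to call in 13; the pairs counted for the class include this pair.

Looking ahead to the next pair of this class, take the difference at ωB97M-V/def2-TZVP to be its value at B3LYP-D3(BJ)/def2-SVP: within 1.0 kcal/mol of that value eight times out of ten; the lower member stays the lower in 89 of 102 pairs that can be ranked; here the difference is no steadier than a single reaction energy, whose median shift is 0.6 kcal/mol against 0.6 kcal/mol; the 1.0 kcal/mol reflects how the differences scatter, not how accurate either level is.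

This pair: a change of 1.4 kcal/mol in the difference, outside the 1.0 kcal/mol that covers eight pairs in ten; and a ranking is possible at ωB97M-V/def2-TZVP (the 3-cyanophenyl member lower) but not at B3LYP-D3(BJ)/def2-SVP.

How often such an estimate holds was counted on some computed cases of the class; for further cases it may hold less often.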